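Start with the atoms as drawn. In `[CH:3]#[N+:4][CH2-:9]`, C3 carries one hydrogen and a triple bond to the positively charged N4, and N4 carries C9, a methylene end with a formal negative charge. In `CC(C)C(=O)[CH:2]=[CH2:7]`, the alkene has two different ends: C2 bears the isopropyl ketone group, and C7 is a bare terminal methylene.

Which new bonds can these ends make? The drawings allow two pairings. On path 1, C3-C7 forms and C9-C2 forms, as in `[CH:3]#[N+:4][CH2-:9].CC(C)C(=O)[CH:2]=[CH2:7]>>CC(C)C(=O)[C@@H:2]1[CH2:9][N:4]=[CH:3][CH2:7]1`. On path 2, C3-C2 forms and C9-C7 forms, as in `[CH:3]#[N+:4][CH2-:9].CC(C)C(=O)[CH:2]=[CH2:7]>>CC(C)C(=O)[C@H:2]1[CH:3]=[N:4][CH2:9][CH2:7]1`. On both paths C2-C7 drops to a single bond and C3-N4 drops from a triple to a double bond. Either product as drawn holds a five-membered ring with one nitrogen in it. The two products differ in the neighbours of the ring carbon with the ketone group: C2 is joined to the methylene C9 on path 1, and to C3, drawn double-bonded to N4, on path 2. The transition state on each path has the ketone's carbonyl group s-cis to the reacting C2-C7 double bond.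

What would one expect from the structures alone? The forecaster reasoned that the filled frontier orbital of the nitrogen-bearing molecule would meet the empty orbital of the ketone. It thought that the empty orbital would be concentrated on C7. The forecaster argued that C3 would be the most nucleophilic end of its molecule, with a filled lobe larger than that of C9. The best pairing should then join C3 to C7 and C9 to C2. Path 2 should be a mismatched arrangement that would cost energy. The forecaster expected that path 1 would have the lower barrier, and it guessed a size for the gap between the two.

Barriers are counted from the separated molecules; unless something else is named they are given in electronic energy, in the gas phase, at ωB97M-V/def2-TZVP//B3LYP-D3(BJ)/def2-SVP. The blind forecast that path 1 would have the lower barrier holds: the barrier in electronic energy above the separated molecules at ωB97M-V/def2-TZVP//B3LYP-D3(BJ)/def2-SVP in the gas phase on path 1, -0.8 kcal/mol, is lower than that on path 2, 0.3 kcal/mol. On the size of the gap: the blind forecast of 3.0 kcal/mol for the gap by which path 1 would lie below the other, both barriers taken in electronic energy above the separated molecules at ωB97M-V/def2-TZVP//B3LYP-D3(BJ)/def2-SVP in the gas phase, came out 1.9 kcal/mol too large, which counts as a hit.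

How far have the new bonds come when each path reaches its transition state? By bond order is meant the Wiberg bond order in the IAO basis, by charge the IAO charge, at B3LYP-D3(BJ)/def2-SVP. C3-C7 stands at 23% of its change in bond order at the transition state of path 1, and C9-C2 stands at 12% of its change in bond order. On the other path, C3-C2 stands at 17% of its change in bond order at the transition state of path 2, and C9-C7 stands at 27% of its change in bond order. The transition state is early in both paths.

Now the two barriers side by side. Path 1 is favoured over path 2, of the paths computed: the barrier in electronic energy above the separated molecules at ωB97M-V/def2-TZVP//B3LYP-D3(BJ)/def2-SVP in the gas phase of path 2 lies 1.1 kcal/mol above that of path 1.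

And the products? The reaction energy in electronic energy between the separate, relaxed molecules of the two sides at ωB97M-V/def2-TZVP//B3LYP-D3(BJ)/def2-SVP in the gas phase on path 1, -76.6 kcal/mol, and that on path 2, -75.6 kcal/mol, are about the same.

What of the charges at the two saddle points? For the ends of the three-atom unit, the two paths are about the same in the charge on C3 and the charge on C9, all at the transition state. Turning to the carbons of the former alkene, path 1 carries a charge of -0.25 e on C2 at the transition state of path 1, beside a charge of -0.23 e on C7. Path 2 carries a charge of -0.20 e on C2 at the transition state of path 2, beside a charge of -0.27 e on C7.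

Last comes a second pair of barriers: the barrier in electronic energy above the separated molecules at B3LYP-D3(BJ)/def2-SVP in the gas phase on path 2, -2.4 kcal/mol, is higher than that on path 1, -3.7 kcal/mol.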